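You begin with the groups at the two ends of the chain in `O=[C:4]=[CH:2]/[CH:9]=[CH:3]\[CH:1]=[CH:8]/C1OCCO1>>O=[C:4]1[CH:2]=[CH:9][CH:3]=[CH:1][C@H:8]1C1OCCO1`. At one end, C4 carries the ketene oxygen; at the other, C8 carries a hydrogen and a dioxolane ring, attached through the carbon between its two oxygen atoms. The step drawn here, read from left to right, is a six-electron ring closure of a dienylketene to a cyclohexa-2,4-dienone. What is the reactant? It is an open chain of six carbons with a ketene at one end: C4 is double-bonded to its oxygen and to C2, and C2 bears one hydrogen. From there, C2-C9 is a single bond, C9-C3 a double bond, C3-C1 a single bond and C1-C8 a double bond, with one hydrogen on each of C9, C3 and C1. Which bond forms? C4-C8 forms. And what happens to the bonds of the chain? C4-C2, C9-C3 and C1-C8 each drop to a single bond, while C2-C9 and C3-C1 each rise to a double bond. What is new in the product, `O=[C:4]1[CH:2]=[CH:9][CH:3]=[CH:1][C@H:8]1C1OCCO1`? It has a six-membered carbon ring. C4 is now a ring ketone carbon, and C8 is a stereocentre bearing its hydrogen and the dioxolane ring. Measured from the minimum at the reactant end of the path, the two barriers share one level, B3LYP-D3(BJ)/def2-SVP, which also gave geometries and harmonic frequencies; the gas counts as ideal, 1 atm, 298.15 K; in this class one molecule passes through the saddle point. The Gibbs free energy of activation is the electronic barrier plus the changes in zero-point energy and thermal enthalpy, plus the entropy term, which is minus the temperature times the change in entropy. This step has an electronic barrier of 11.3 kcal/mol; in free energy it stands at 12.8 kcal/mol: a correction of +1.5 kcal/mol. 66 of this class's steps give a median correction of +1.0 kcal/mol; their middle four fifths span +0.6 kcal/mol to +1.3 kcal/mol; the step told here lies over that range. With only the electronic barrier of a further step in hand: add 1.0 kcal/mol, keep 0.4 kcal/mol as margin; at least four of five counted steps lay inside. Checked on this step itself: 12.3 kcal/mol from the rule, 12.8 kcal/mol from the calculation, a distance of 0.5 kcal/mol, outside the margin.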